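Exam question: trace the reaction below from its reactant end to its product end, and state where the transition state lies and how the new bonds are formed in sequence.

The reaction as drawn is `CC(=O)[C:9]#[N+:6][S-:3].C/[CH:7]=[N:2]/c1ccccc1>>CC(=O)[C:9]1=[N:6][S:3][C@H:7](C)[N:2]1c1ccccc1`. The step drawn here, read from left to right, is a 1,3-dipolar cycloaddition of a nitrile sulfide to an imine.

At the reactant end the drawing shows two molecules, with every bond as in the left-hand structures. In `CC(=O)[C:9]#[N+:6][S-:3]`, C9 carries the acetyl group and is joined by a triple bond to N6. N6 bears a positive formal charge and is bonded to S3, which bears a negative formal charge. In `C/[CH:7]=[N:2]/c1ccccc1`, C7 carries a methyl group and a hydrogen and is joined by a double bond to N2, and N2 carries a phenyl ring.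

Reading across to the right-hand structure, two bonds form: C9-N2 and S3-C7. C9-N6 is drawn triple on the left and double on the right, and N2-C7 drops to a single bond. The right-hand structure holds a ring of five atoms. That ring carries the acetyl group, the methyl group and the phenyl ring as substituents.

For what comes next, energies are given in electronic energy at B3LYP-D3(BJ)/def2-SVP in the gas phase and a barrier is counted from the complex of the two partners, unless something else is named. Also, the bond orders are of Wiberg's kind, in the IAO basis. The path has a single stage.

Where does the transition state lie? 31% of the stretch of the path in which the bonds change lies before the transition state. How far have the bond changes come there? Judged by how far the bond changes have come at the transition state, 26% on average (under 40% early, over 60% late), the transition state is early; the per cent of the stretch says where it lies on the way, which is another measure. How high does the path climb to it? The calculation gives a barrier of 9.1 kcal/mol above the complex of the two partners, in electronic energy at B3LYP-D3(BJ)/def2-SVP in the gas phase. Beside it stands a barrier of 11.3 kcal/mol above the complex of the two partners, in electronic energy at ωB97M-V/def2-TZVP//B3LYP-D3(BJ)/def2-SVP in the gas phase.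

The atoms to look at there are C9 and N2, joined in the new bond C9-N2, and S3 and C7, joined in the new bond S3-C7. Once 31% of the stretch of the path in which the bonds change lies behind, the electronic energy at B3LYP-D3(BJ)/def2-SVP in the gas phase has come to 9.1 kcal/mol above the complex of the two partners; C9-N2 measures 2.01 Å (bond order 0.35), S3-C7 measures 2.86 Å (0.19).

Do the two new bonds change together or one after the other? Along the path S3-C7 lags behind C9-N2. At what points of the stretch does each reach its midpoint? C9-N2 is half changed at 40% of the stretch of the path in which the bonds change, and S3-C7 is half changed at 60% of that stretch.

The same two bonds, C9-N2 and S3-C7, are the ones to read at the next point. Once 75% of the stretch of the path in which the bonds change lies behind, the electronic energy at B3LYP-D3(BJ)/def2-SVP in the gas phase has come to 10.4 kcal/mol below the complex of the two partners; C9-N2 measures 1.47 Å (bond order 0.95), S3-C7 measures 2.33 Å (0.65).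

The path goes on beyond the point at 75% of that stretch: the energy there is still 16.3 kcal/mol above the minimum at the product end of the path. The step has a reaction energy that comes to -26.7 kcal/mol between the minima at the two ends of the path, in electronic energy at B3LYP-D3(BJ)/def2-SVP in the gas phase.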